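Four bonds have to change in `O=C[c:7]1nc[cH:4][n:5][n:1]1.CC(C)(C)C[C:3]#[CH:8]>>CC(C)(C)C[c:3]1[cH:4]cn[c:7](C=O)[cH:8]1.[N:5]#[N:1]`: C7-C8 and C4-C3 form, and C7-N1 and N5-C4 break. The molecule `O=C[c:7]1nc[cH:4][n:5][n:1]1` is a six-membered ring with three nitrogen atoms and one formyl group. Within that ring the formyl group stands on C7, and C4 lies para to it, linked on one side through N1 and N5 and on the other through one nitrogen and one carbon. The partner `[CH:8]#[C:3]CC(C)(C)C` is a terminal alkyne: C8 bears hydrogen and C3 bears the neopentyl group. Each new bond joins a carbon of the ring to a carbon of the alkyne, C7 to C8 and C4 to C3. The product `CC(C)(C)C[c:3]1[cH:4]cn[c:7](C=O)[cH:8]1` has a six-membered ring with one nitrogen atom. In it the neopentyl group stays on C3 and the formyl group on C7, and N1 and N5 leave as `N#N`.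

As drawn, from left to right, this step is a Diels-Alder reaction of a triazine or pyridazine with an alkyne in which dinitrogen leaves in the same kinetic step. From the saddle point the path followed at this level leads down to the aromatic ring and dinitrogen and passes the bicyclic adduct's geometry without stopping at a minimum.

For all that comes next, unless something else is named, an energy here is an electronic energy at B3LYP-D3(BJ)/def2-SVP in the gas phase and a barrier is counted from the complex of the two partners. Likewise, by bond order is meant the Wiberg bond order in the IAO basis. The path runs in two stages through a single transition state, with no minimum between them.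

Where does the transition state lie? The transition state is reached at 18% of the stretch of the path in which the bonds change. The atoms to look at there are C7, C8, C4 and C3, with N1 and N5 beside them. Once 18% of the stretch of the path in which the bonds change lies behind, the electronic energy at B3LYP-D3(BJ)/def2-SVP in the gas phase has come to 25.0 kcal/mol above the complex of the two partners; C7-C8 measures 2.14 Å (bond order 0.35), C4-C3 measures 2.19 Å (0.34), C7-N1 measures 1.40 Å (1.18), N5-C4 measures 1.38 Å (1.26). The calculation arrives at a 25.0 kcal/mol barrier at B3LYP-D3(BJ)/def2-SVP in the gas phase, in electronic energy, above the complex of the two partners. Right beside it stands a 26.3 kcal/mol barrier at ωB97M-V/def2-TZVP//B3LYP-D3(BJ)/def2-SVP in the gas phase, in electronic energy, above the complex of the two partners.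

How far have the four bonds come at this saddle point? Early or late is judged here by the bond orders: on average the four forming and breaking bonds have come 20% of their way at the transition state (early under 40%, late over 60%), which makes it early; the place on the way, in per cent of the stretch, is a second measure.

Do C7-C8 and C4-C3 change together, or one after the other? Along the path C7-C8 and C4-C3 change together. And how do C7-N1 and N5-C4 stand against the two bonds that form? Along the path C7-N1 lags behind C7-C8, and along the path N5-C4 lags behind C4-C3. Where on the stretch is each bond half changed? C7-C8 is half changed at 32% of the stretch of the path in which the bonds change, and C4-C3 is half changed at 33% of that stretch. For the two bonds that break, C7-N1 is half changed at 60% of that stretch, and N5-C4 is half changed at 64% of that stretch.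

The bonds to read next are C7-N1 and N5-C4, with C7-C8 and C4-C3 in view. Once 74% of the stretch of the path in which the bonds change lies behind, the electronic energy at B3LYP-D3(BJ)/def2-SVP in the gas phase has come to 26.8 kcal/mol below the complex of the two partners; C7-C8 measures 1.47 Å (bond order 1.15), C4-C3 measures 1.47 Å (1.13), C7-N1 measures 1.96 Å (0.37), N5-C4 measures 1.81 Å (0.49).

From the point at 74% of that stretch the energy has 74.5 kcal/mol yet to fall to the minimum at the product end of the path. Next comes a -101.3 kcal/mol reaction energy at B3LYP-D3(BJ)/def2-SVP in the gas phase, in electronic energy, between the minima at the two ends of the path.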